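Let us begin with what the forecaster could see, and what it could not. It had the structures on the board, the bonds that change, the level and the medium, and it had no number from any calculation. Here is the step: `CC(=O)N(C)[CH2:9][CH2:7][O:3][C:5](C)=[O:2]>>C[C:5]([OH:2])=[O:3].CC(=O)N(C)[CH:9]=[CH2:7]`. The step drawn here, read from left to right, is an ester pyrolysis (syn elimination of an acid from a carboxylic or carbonic ester).

Let us read the drawing together. C9 carries H9 and the amide nitrogen, and C7 carries O3 of the ester group. O3 is joined to C5, and C5 has its double bond to O2. On the right-hand side H9-O2 is a new bond, H9-C9 is lost and C7-O3 is lost. At the transition state the reacting atoms H9, C9, C7, O3, C5 and O2 form a ring of six atoms.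

The forecaster reasoned, mistakenly, that the amide nitrogen would stabilise positive character at C9 as H9-C9 loosened, whereas in an ester pyrolysis that hydrogen moves as a proton and the positive character builds on the carbon that loses the oxygen, here C7. It reasoned that C7-O3 would have to stretch before the hydrogen transfer could compensate. It expected the nitrogen to lower the barrier, and it guessed one figure for the climb. The forecaster expected C7-O3 to be stretched at the transition state. It expected H9 to stand about midway in its transfer with H9-C9 stretched. The forecaster concluded that the transition state should be central.

So we turn to the calculation, and we start with the bond that H9 leaves. The optimised structures have H9-C9 at 1.09 Å at the reactant end of the path, and the saddle point of the path has H9-C9 at 1.33 Å at the transition state. The forecast of 1.35 Å for H9-C9 turned out 0.02 Å too long, which counts as a hit.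

Next on the board is the bond between C7 and O3. The computed path has C7-O3 at 1.43 Å at the reactant end of the path and then C7-O3 at 1.97 Å at the transition state. The forecast of 2.00 Å for C7-O3 turned out 0.03 Å too long, which counts as a hit. H9 has a partner to reach as well. The new bond comes in with H9-O2 at 1.29 Å, and the path ends with H9-O2 at 0.98 Å at the product end of the path.

Now we ask how far each bond has come. For this we note that charges are IAO charges and bond orders are Wiberg bond orders in the IAO basis, at B3LYP-D3(BJ)/def2-SVP. The three bonds that form or break carry an H9-O2 bond order of 0.38 at the transition state, an H9-C9 bond order of 0.45 and a C7-O3 bond order of 0.39. Elsewhere in the ring we find a C9-C7 bond order of 1.33, an O3-C5 bond order of 1.46 and a C5-O2 bond order of 1.39. Two atoms of the ring deserve a glance as well. H9 has 0.15 e on H9 at the reactant end of the path, then 0.27 e on H9 at the transition state. O3 has -0.34 e on O3 at the reactant end of the path, then -0.45 e on O3 at the transition state. Along the path, H9-O2 has made 46% of its change in bond order, and H9-C9 has made 53% of its change in bond order. C7-O3 has made 58% of its change in bond order, and on average the three forming and breaking bonds stand at 52% of their change in bond order. The blind forecast that the transition state would be central holds: the transition state is central. The path has a single stage.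

That leaves the energies, and we fix our terms now: unless something else is named, an energy here is an electronic energy at ωB97M-V/def2-TZVP on geometries from B3LYP-D3(BJ)/def2-SVP in the gas phase and a barrier is counted from the reactant at its lowest located minimum. For the whole step we have a reaction energy that comes to 13.4 kcal/mol in electronic energy between the separate, relaxed molecules of the two sides at ωB97M-V/def2-TZVP//B3LYP-D3(BJ)/def2-SVP in the gas phase. What does the medium do to the climb? At B3LYP-D3(BJ)/def2-SVP, in electronic energy, the SMD (solvation model based on density) continuum model of acetonitrile in place of the gas phase moves the barrier, counted from the reactant at its lowest located minimum, by 0.3 kcal/mol: the two values count as about the same. At B3LYP-D3(BJ)/def2-SVP, in electronic energy, the SMD (solvation model based on density) continuum model of toluene in place of the gas phase moves the barrier, counted from the reactant at its lowest located minimum, by 0.1 kcal/mol: the two values count as about the same. Now we come to the climb itself. Level after level on the same structures (the saddle point and the minima on both sides, from B3LYP-D3(BJ)/def2-SVP), the barrier in electronic energy above the reactant at its lowest located minimum in the gas phase reads 50.8 kcal/mol at B3LYP-D3(BJ)/def2-SVP, 57.2 kcal/mol at M06-2X/def2-TZVP, 50.8 kcal/mol at PBE0-D3(BJ)/def2-TZVP, 54.3 kcal/mol at ωB97X-D/6-311+G(d,p) and 54.9 kcal/mol at ωB97M-V/def2-TZVP. The blind forecast of 41.0 kcal/mol for the barrier in electronic energy above the reactant at its lowest located minimum at ωB97M-V/def2-TZVP//B3LYP-D3(BJ)/def2-SVP in the gas phase turned out 13.9 kcal/mol too low.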